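The question is which bonds change in `[H]/N=[C:6](\N)[CH2:8][N:1](C)[CH2:3]O>>C[N+:1]([CH-:3]O)=[CH2:8].[H]/N=[CH:6]\N`, and what margin belongs on the barrier of a further step of its class. C6-H3 has to be made, and C3-H3 and C8-C6 have to be broken. The steps of one class all share one pattern of changing bonds between the same elements; in this step a carbon-hydrogen bond forms, a carbon-carbon bond breaks, a carbon-hydrogen bond breaks and a carbon-nitrogen single bond becomes a double bond; the members are steps that start from one molecule, taken from two public data sets and computed anew. The sorting looks at the changing bonds and at which of them share an atom, at nothing beyond in the molecule; the members hold up to 9 non-hydrogen atoms. The starting material is one neutral molecule, `[H]/N=[C:6](\N)[CH2:8][N:1](C)[CH2:3]O`, in which a methylene link joins an amidine group to a tertiary amine. C6 is the amidine carbon: it carries a double bond to an imine nitrogen, a single bond to an amino group, and C8 as its third neighbour. C8 is the methylene carbon of the link, bonded to C6 and to N1. N1 is the amine nitrogen and bears three carbons: C8, a methyl group and C3. C3 is the carbon of a hydroxymethyl group, with a hydroxyl group and two hydrogens, one of which is H3. The chain H3, C3, N1, C8, C6 connects the two ends of the new bond through four bonds. The step gives two molecules. In `[H]/N=[CH:6]\N`, C6 bears the former H3 in place of C8. In `[CH2:8]=[N+:1](C)[CH-:3]O`, C8 is a methylene end drawn with a double bond to N1, N1 carries a formal positive charge, and C3 now has a formal negative charge beside its hydroxyl group and its one remaining hydrogen. One level throughout, B3LYP-D3(BJ)/def2-SVP, geometries and harmonic frequencies included; 298.15 K, an ideal gas at 1 atm; in this class one molecule passes through the saddle point; each barrier is taken from the minimum at the reactant end of the path. The Gibbs free energy of activation is the electronic barrier plus the changes in zero-point energy and thermal enthalpy, plus the entropy term, which is minus the temperature times the change in entropy. This step's barrier: 69.5 kcal/mol in electronic energy, 66.1 kcal/mol in free energy; the correction is -3.4 kcal/mol. -5.9 kcal/mol is the median correction over 38 of the class's steps, and -7.3 kcal/mol to -3.7 kcal/mol holds four in five of them; the step told here lies over that range. Taking 5.9 kcal/mol off the electronic barrier of each of these steps gave the one in free energy to within 2.2 kcal/mol in at least four cases in five: the margin to keep. Here: 63.6 kcal/mol with the median correction, 66.1 kcal/mol by the calculation: 2.5 kcal/mol apart, outside the margin.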